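`C=[C:6]=[CH:7][C:2](C)(N)[CH:4]=O`

Student: What does it do to the barrier of this formyl shift if the hydrogen on C2 is replaced by a methyl group?

Tutor: Begin with the drawing. The methyl member is `C=[C:6]=[CH:7][C:2](C)(N)[CH:4]=O`, and it goes to `C=[C:6]([CH:4]=O)/[CH:7]=[C:2](/C)N`. C2 bears an amino group, the formyl carbon C4, the allene carbon C7 and the group that varies. In the step C2-C4 breaks and C6-C4 forms, and the reacting atoms form a ring of four atoms at the transition state. The hydrogen member, `C=[C:6]=[CH:7][CH:2](N)[CH:4]=O`, has the same skeleton. The varied group therefore sits directly on an atom that gives up a bond.

From the structures alone, the forecaster reasoned that C2 flattens as the formyl group leaves. It reasoned that the amino group would steady whatever character develops on that carbon, and that a methyl group there would add to this where a hydrogen would add nothing. The forecaster also thought that the fully substituted carbon of the methyl reactant would find relief as it flattens. It expected the methyl member to have the lower barrier, by a moderate margin.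

A word on conventions: barriers are counted from the minimum at the reactant end of the path; unless something else is named they are given in electronic energy, in the gas phase, at ωB97M-V/def2-TZVP//B3LYP-D3(BJ)/def2-SVP. On the direction, the blind forecast that the methyl member would have the lower barrier holds: the barrier in electronic energy above the minimum at the reactant end of the path at ωB97M-V/def2-TZVP//B3LYP-D3(BJ)/def2-SVP in the gas phase for the hydrogen member, 55.9 kcal/mol, is higher than that for the methyl member, 54.7 kcal/mol. For the size of the gap between the two, the blind forecast of 3.0 kcal/mol for the gap by which the methyl member would lie below the other, both barriers taken in electronic energy above the minimum at the reactant end of the path at ωB97M-V/def2-TZVP//B3LYP-D3(BJ)/def2-SVP in the gas phase, came out 1.8 kcal/mol too large, which counts as a hit. Stated directly, the barrier in electronic energy above the minimum at the reactant end of the path at ωB97M-V/def2-TZVP//B3LYP-D3(BJ)/def2-SVP in the gas phase of the methyl member lies 1.2 kcal/mol below that of the hydrogen member.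

Now the two transition states, bond by bond; bond orders are Wiberg bond orders in the IAO basis, at B3LYP-D3(BJ)/def2-SVP. The group stands on C2. The bond to ask about there is the one to C4: the share of its change in bond order that C4-C2 has made at the transition state of the hydrogen member, 68%, and the share of its change in bond order that C2-C4 has made at the transition state of the methyl member, 71%, are about the same. For the new bond at the allene carbon, the share of its change in bond order that C6-C4 has made at the transition state of the hydrogen member, 33%, and that at the transition state of the methyl member, 32%, are about the same. Within each member, at the transition state of the methyl member, C2-C4 is further along than C6-C4, and at the transition state of the hydrogen member, C4-C2 is further along than C6-C4. As for how evenly the bonds change, the synchronicity at the transition state of the hydrogen member, 0.65, and that at the transition state of the methyl member, 0.62, are about the same. Taking both bonds at once, the mean share of their change in bond order that the two forming and breaking bonds have made at the transition state of the hydrogen member, 51%, and that at the transition state of the methyl member, 51%, are about the same, and the transition state is central in both members. At the end of the step, the reaction energy in electronic energy between the minima at the two ends of the path at ωB97M-V/def2-TZVP//B3LYP-D3(BJ)/def2-SVP in the gas phase for the hydrogen member, -22.2 kcal/mol, and that for the methyl member, -22.9 kcal/mol, are about the same.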